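`FC(F)(F)[C:3]1=[C:2](c2ccc(Br)cc2)[C@H:1]2CC[C@@H:9]1[C:5]2=[O:8]`

C5 carries the carbonyl oxygen O8 and stands as a one-atom bridge between C1 and C9. C1 is joined to C2, which bears the bromoaryl ring. C9 is joined to C3, which bears the trifluoromethyl group. A saturated two-carbon chain links C1 and C9 as the other bridge, and C2 and C3 share the drawn double bond. The two bridgeheads therefore have different neighbours, and a sceptic asks what that difference is worth. The reaction as drawn is `FC(F)(F)[C:3]1=[C:2](c2ccc(Br)cc2)[C@H:1]2CC[C@@H:9]1[C:5]2=[O:8]>>[O+:8]#[C-:5].FC(F)(F)[C:3]1=[CH:9]CC[CH:1]=[C:2]1c1ccc(Br)cc1`.

The step drawn here, read from left to right, is a cheletropic loss of carbon monoxide from a cyclic ketone to a diene.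

C1-C5 and C9-C5 break, and C5 leaves with O8 as C5-O8 rises from a double to a triple bond. In the six-membered ring that remains, C1-C2 and C3-C9 rise to double bonds, and C2-C3 drops to a single bond.

The forecaster reasoned that the orbital topology would allow one smooth event through a single transition state with no intermediate. The forecaster argued that a stretching bond to C5 would leave allylic character over a bridgehead and the two alkene carbons. Stretching C9-C5 should put that character over C9, C3 and C2, with the aryl ring on a terminus to delocalize it. Stretching C1-C5 would put the aryl ring on the central carbon and the trifluoromethyl group on a terminus, and that arrangement should help little. The forecaster concluded that C9-C5 should change before C1-C5. The forecaster reasoned that free carbon monoxide and a conjugated diene would give a strong driving force. The forecaster judged that the transition state should still be central, since both bonds would need stretching before the conjugation could be felt. The forecaster thought such a bridged ketone should lose its carbonyl easily, and it thought the substituted diene would add further driving force.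

What follows is electronic energy at B3LYP-D3(BJ)/def2-SVP in the gas phase wherever nothing else is named, with each barrier counted from the minimum at the reactant end of the path. Bond orders are Wiberg bond orders in the IAO basis.

Where does the transition state lie? The transition state comes at 49% of the stretch of the path in which the bonds change. Turning to C1-C5 and C9-C5, at 49% of the stretch of the path in which the bonds change the electronic energy at B3LYP-D3(BJ)/def2-SVP in the gas phase is 35.3 kcal/mol above the minimum at the reactant end of the path, with C1-C5 at 2.08 Å (bond order 0.40), C9-C5 at 2.12 Å (0.38). On the place of the saddle point, the blind forecast that the transition state would be central holds: judged by how far the bond changes have come, the transition state is central.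

How high is the climb? The calculation finds a barrier in electronic energy above the minimum at the reactant end of the path at B3LYP-D3(BJ)/def2-SVP in the gas phase that comes to 35.3 kcal/mol, and beside it stands a barrier in electronic energy above the minimum at the reactant end of the path at ωB97M-V/def2-TZVP//B3LYP-D3(BJ)/def2-SVP in the gas phase that comes to 37.9 kcal/mol. The blind forecast of 27.0 kcal/mol for the barrier in electronic energy above the minimum at the reactant end of the path at B3LYP-D3(BJ)/def2-SVP in the gas phase was 8.3 kcal/mol too low.

Do C9-C5 and C1-C5 change one after the other? The blind forecast that C9-C5 would change before C1-C5 along the path does not hold: along the path C9-C5 and C1-C5 change together. And where is each bond midway? C9-C5 is half changed at 43% of the stretch of the path in which the bonds change, and C1-C5 is half changed at 45% of that stretch. As for the overall course, the blind forecast that the path would run in one stage holds: the path runs in one stage.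

What remains of C1-C5 and C9-C5 near the close of the stretch? At 98% of the stretch of the path in which the bonds change the electronic energy at B3LYP-D3(BJ)/def2-SVP in the gas phase is 20.2 kcal/mol above the minimum at the reactant end of the path, with C1-C5 at 2.62 Å (bond order 0.06), C9-C5 at 2.64 Å (0.05).

The point at 98% of that stretch is not the path's end: its energy stands 11.8 kcal/mol above the minimum at the product end of the path. The step closes with an 8.4 kcal/mol reaction energy in electronic energy between the minima at the two ends of the path at B3LYP-D3(BJ)/def2-SVP in the gas phase. The blind forecast of a strong driving force does not hold in electronic energy at this level: between those minima the step is uphill.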